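`N#CC[N:2]=[N+:6]=[N-:3].C/[CH:7]=[CH:4]/C=O`

Start with the bonds, class. Two new bonds must be made: N2-C4 forms and N3-C7 forms. No bond as drawn is broken outright. Read the labels with me in `N#CC[N:2]=[N+:6]=[N-:3].C/[CH:7]=[CH:4]/C=O>>C[C@H:7]1[N:3]=[N:6][N:2](CC#N)[C@@H:4]1C=O`. In the azide `N#CC[N:2]=[N+:6]=[N-:3]`, N2 carries the cyanomethyl group, N6 is the middle nitrogen with the positive formal charge, and N3 is the end nitrogen with the negative one. In the alkene partner `C/[CH:7]=[CH:4]/C=O`, C4 bears the aldehyde group and C7 bears the methyl group. C4-C7 drops to a single bond, and so does N2-N6. What comes of it? The product `C[C@H:7]1[N:3]=[N:6][N:2](CC#N)[C@@H:4]1C=O`, a five-membered ring in which N2 is joined to the carbon with the aldehyde group and N3 to the carbon with the methyl group. At the saddle point the reacting atoms form a ring of five atoms, and the aldehyde's carbonyl group is s-trans to the reacting C4-C7 double bond.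

Now you need an energy, and an energy needs a convention: barriers are counted from the separated molecules; unless something else is named they are given in electronic energy, in the gas phase, at B3LYP-D3(BJ)/def2-SVP. The saddle point and the minima on both sides were optimised at that level, and every other level you will hear is a single point on those geometries.

What is open? How much does the barrier differ when you go to another level, and which way? And what are the barriers themselves?

Take the shifts one level after another. For the same functional without its correction term, in electronic energy in the gas phase, the change from B3LYP-D3(BJ)/def2-SVP to B3LYP/def2-SVP//B3LYP-D3(BJ)/def2-SVP raises the barrier, counted from the separated molecules, by 8.1 kcal/mol. Next in line, in electronic energy in the gas phase, the change from B3LYP-D3(BJ)/def2-SVP to M06-2X/6-31G(d)//B3LYP-D3(BJ)/def2-SVP raises the barrier, counted from the separated molecules, by 2.7 kcal/mol. With the other basis set of that pair, in electronic energy in the gas phase, the change from B3LYP-D3(BJ)/def2-SVP to M06-2X/6-311+G(d,p)//B3LYP-D3(BJ)/def2-SVP raises the barrier, counted from the separated molecules, by 4.8 kcal/mol. And the remaining one? There, in electronic energy in the gas phase, the change from B3LYP-D3(BJ)/def2-SVP to ωB97X-D/def2-SVP//B3LYP-D3(BJ)/def2-SVP raises the barrier, counted from the separated molecules, by 4.2 kcal/mol.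

Now the barriers. Where do you begin? With the geometry's own level, which has a barrier in electronic energy above the separated molecules at B3LYP-D3(BJ)/def2-SVP in the gas phase that comes to 12.2 kcal/mol. The first single point yields a barrier in electronic energy above the separated molecules at B3LYP/def2-SVP//B3LYP-D3(BJ)/def2-SVP in the gas phase that comes to 20.3 kcal/mol. Then you meet a barrier in electronic energy above the separated molecules at M06-2X/6-31G(d)//B3LYP-D3(BJ)/def2-SVP in the gas phase that comes to 14.9 kcal/mol. Beside it stands a barrier in electronic energy above the separated molecules at M06-2X/6-311+G(d,p)//B3LYP-D3(BJ)/def2-SVP in the gas phase that comes to 17.0 kcal/mol. The list of barriers closes with a barrier in electronic energy above the separated molecules at ωB97X-D/def2-SVP//B3LYP-D3(BJ)/def2-SVP in the gas phase that comes to 16.4 kcal/mol.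

What about the two sides of the reaction? At the geometry's own level the calculation finds a reaction energy in electronic energy between the separate, relaxed molecules of the two sides at B3LYP-D3(BJ)/def2-SVP in the gas phase that comes to -25.7 kcal/mol. The same order of levels then brings a reaction energy in electronic energy between the separate, relaxed molecules of the two sides at B3LYP/def2-SVP//B3LYP-D3(BJ)/def2-SVP in the gas phase that comes to -18.7 kcal/mol. After that you have a reaction energy in electronic energy between the separate, relaxed molecules of the two sides at M06-2X/6-31G(d)//B3LYP-D3(BJ)/def2-SVP in the gas phase that comes to -33.4 kcal/mol. Write down next a reaction energy in electronic energy between the separate, relaxed molecules of the two sides at M06-2X/6-311+G(d,p)//B3LYP-D3(BJ)/def2-SVP in the gas phase that comes to -30.2 kcal/mol. Your final entry is a reaction energy in electronic energy between the separate, relaxed molecules of the two sides at ωB97X-D/def2-SVP//B3LYP-D3(BJ)/def2-SVP in the gas phase that comes to -32.8 kcal/mol.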